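`COC(=O)[CH:6]=[N+:4]=[N-:1].CCN(C)[C:2]#[N:8]`

C6 of the diazo compound `COC(=O)[CH:6]=[N+:4]=[N-:1]` bears one hydrogen and a methyl ester group. Next to C6 stands N4, formally positive, and at the end of the chain stands N1, formally negative. C2 of the nitrile `CCN(C)[C:2]#[N:8]` bears an amino nitrogen with one methyl and one ethyl group, and its triple bond runs to N8, which bears nothing else. The step as drawn is `COC(=O)[CH:6]=[N+:4]=[N-:1].CCN(C)[C:2]#[N:8]>>CCN(C)[C:2]1=[N:8][N:1]=[N:4][C@@H:6]1C(=O)OC`. The step drawn here, read from left to right, is a 1,3-dipolar cycloaddition of a diazo compound to a nitrile. Two bonds form: C6-C2 joins the two carbons, and N1-N8 joins the two end nitrogens. C6-N4 drops to a single bond, and C2-N8, triple in the nitrile, is a double bond in the product. The new ring has five members, two carbons and three nitrogens, and it carries no formal charge. C6 is now a ring carbon bearing its hydrogen and the ester group, and C2 bears the amino group. The geometries come from B3LYP-D3(BJ)/def2-SVP; the barriers, electronic energies in the gas phase, count from the separated molecules. This step's barrier reads 20.4 kcal/mol at B3LYP-D3(BJ)/def2-SVP and 24.6 kcal/mol at ωB97M-V/def2-TZVP, a move by +4.2 kcal/mol. Eight of ten of the 55 steps of its class computed alike show a move between +2.9 kcal/mol and +7.6 kcal/mol, with a median of +3.6 kcal/mol: this step lies inside that span. The class's median move, +3.6 kcal/mol, is smaller than the allowance, so it is the allowance that counts; for a next step computed alike expect the barrier at ωB97M-V/def2-TZVP within 4.0 kcal/mol of its barrier at B3LYP-D3(BJ)/def2-SVP plus the class's median: eight of ten or more of the counted steps lay inside. Left as it stands, this step's 20.4 kcal/mol at B3LYP-D3(BJ)/def2-SVP lies 4.2 kcal/mol from its barrier at ωB97M-V/def2-TZVP; once the median is added the distance is 0.6 kcal/mol (the sum: 24.0 kcal/mol): within the allowance. The 55 steps counted include this step.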